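`C[O:5][CH2:1][C:6](C)(C)[NH:7]C`

The ring in which the bonds change has four atoms at the saddle point: C1, O5, C6 and N7. Reaction as drawn: `C[O:5][CH2:1][C:6](C)(C)[NH:7]C>>C[O:5][C:6](C)(C)[CH2:1][NH:7]C`. This step is classed by the bonds that change in it: a carbon-nitrogen bond forms, a carbon-oxygen bond forms, a carbon-nitrogen bond breaks and a carbon-oxygen bond breaks; the other members are steps that start from one molecule, taken from two public data sets and computed anew, that share this pattern. In the steps of one class the same bonds change and the same ones share an atom; the members have at most 9 non-hydrogen atoms.

Notes on the drawing. The reactant is one neutral open-chain molecule, an ether and a secondary amine at once. O5 is the ether oxygen: it carries a methyl group and is joined to C1. C1 is a methylene carbon with two hydrogens, and its carbon neighbour is C6. C6 is a quaternary carbon with no hydrogen on it: it bears two methyl groups, C1 and N7. N7 carries one hydrogen and one methyl group. O5 and N7 thus start on neighbouring carbons, O5 on the methylene end and N7 on the quaternary end.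

At the methylene carbon, C1-O5 breaks and C1-N7 forms. At the quaternary carbon, C6-N7 breaks and C6-O5 forms. Each of these two carbons trades one heteroatom for the other, and no bond to hydrogen is touched. The product is an isomer of the reactant, and its new bonds are C1-N7 and C6-O5: C1 now bears the amine nitrogen, and C6 now bears the methoxy oxygen beside its two methyl groups.

The two barriers told here count from the minimum at the reactant end of the path; in this class one molecule passes through the saddle point; all at B3LYP-D3(BJ)/def2-SVP, geometries and harmonic frequencies too, as an ideal gas at 298.15 K and 1 atm. To reach a free energy of activation the electronic barrier is corrected for zero-point energy, for thermal enthalpy and, through minus the temperature times its change, for entropy. This step has an electronic barrier of 79.1 kcal/mol; in free energy it stands at 74.7 kcal/mol: a correction of -4.4 kcal/mol. A lone molecule gives up neither its translation nor much of its rotation on the way up, so the entropy term stays small: -0.9 kcal/mol. 104 of this class's steps give a median correction of -4.1 kcal/mol; their middle four fifths span -5.5 kcal/mol to -2.4 kcal/mol; the step told here lies inside that range. On a further step of the class take 4.1 kcal/mol off the electronic barrier and keep a margin of 1.7 kcal/mol: that held in at least four of five counted steps. For this step the median correction gives 75.0 kcal/mol, the computed barrier 74.7 kcal/mol: a gap of 0.3 kcal/mol, inside the margin.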